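`C[CH2:2][C:9](=O)[CH:7](C)[CH2:8][OH:4]>>C[CH:7]=[C:9]=O.[O:4]=[CH2:8].C[CH3:2]`

As drawn, a ketone with an ethyl group on one side of the carbonyl group and a branched carbon bearing a methyl and a hydroxymethyl group on the other falls apart into a ketene, formaldehyde and ethane. C2-H4 forms; O4-H4, C7-C8 and C2-C9 break. The reacting atoms close a ring of six at the transition state.

For the three fragments, at the product end of the path the product molecules lie side by side in one complex.

Reactant end of the path, transition state, product end: in that order, the Wiberg orders (IAO basis, at B3LYP-D3(BJ)/def2-SVP) of the bonds that change: C2-H4 0.00, 0.61, 0.96; O4-H4 0.87, 0.27, 0.01; C7-C8 0.96, 0.76, 0.02; C2-C9 0.97, 0.22, 0.00; C8-O4 0.98, 1.24, 1.96; C7-C9 0.96, 1.18, 1.71.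

C2-C9 joins the methylene carbon of the ethyl group to the carbonyl carbon, and C7-C8 joins the branched carbon to the hydroxymethyl carbon. In the calculation, among the bonds that form or break the one furthest along at the transition state is C2-C9, which breaks, at 78% of its change in bond order; the one least far along is C7-C8, which breaks, at 21%.

In the mode that belongs to the single imaginary frequency of 1057i cm-1 at the transition state, O4-H4 has the largest share of the stretching of the four forming and breaking bonds: 58%.

The IAO charges on the named atoms, at B3LYP-D3(BJ)/def2-SVP, in e, again at the reactant end of the path, the transition state and the product end: H4 0.34, 0.21, 0.13; O4 -0.53, -0.60, -0.36; C8 -0.03, 0.04, 0.15; C7 -0.16, -0.19, -0.34; C9 0.38, 0.50, 0.41; C2 -0.29, -0.43, -0.38.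

C2 is the carbon of the ethyl group that ends up in ethane, and H4 is the hydroxyl hydrogen that it picks up. The computed charges show that on the way to the transition state C2 and H4 have become more negative by 0.14 e and 0.13 e: the two largest such shifts among the named atoms.

C9 is the carbonyl carbon, which stays bonded to its oxygen and to C7 and becomes the central carbon of the ketene. By the same charges, the largest shift toward positive charge among the named atoms on the way to the transition state is C9's: 0.12 e.

Reactant end of the path, transition state, product end: in that order, the sum of the Wiberg orders of the changing bonds that end at one atom: C2 (C2-H4 and C2-C9): 0.97, 0.83, 0.96, the transition state's the lowest of the three; H4 (C2-H4 and O4-H4): 0.87, 0.88, 0.97, the transition state's neither the lowest nor the highest of the three by as much as 0.10; C9 (C2-C9 and C7-C9): 1.93, 1.40, 1.71, the transition state's the lowest of the three.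

For the fragmentation of the hydroxy ketone through this ring the calculation gives an 88.7 kcal/mol barrier in electronic energy above the minimum at the reactant end of the path at ωB97M-V/def2-TZVP//B3LYP-D3(BJ)/def2-SVP in the gas phase.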